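Two bonds have to be made in `C[C:9]#[N+:1][CH2-:8].COC(=O)C[N:3]=[CH2:6]>>COC(=O)C[N:3]1[CH2:8][N:1]=[C:9](C)[CH2:6]1`: C9-C6 and C8-N3. C6-N3 drops to a single bond, C9-N1 drops from a triple to a double bond, and no bond is drawn as broken. In the ylide, N1 carries the formal positive charge, C8 the formal negative one, and C9 bears the methyl group. In the imine, C6 is the methylene end, and N3 bears the methylene link to the ester group. The product carries a five-membered ring. The step drawn here, read from left to right, is a 1,3-dipolar cycloaddition of a nitrile ylide to an imine.

How high is the saddle point between these two ends? What becomes of that height as one kind of energy replaces another? And from which starting point is it counted, the separated molecules or the complex that they form?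

Answers need a stated frame. The setting, unless another is named: electronic energy, ωB97M-V/def2-TZVP//B3LYP-D3(BJ)/def2-SVP, the gas phase, with a barrier measured from the separated molecules. Within that frame, the calculation gives a barrier of 2.2 kcal/mol in electronic energy above the separated molecules at ωB97M-V/def2-TZVP//B3LYP-D3(BJ)/def2-SVP in the gas phase. Zero-point energy enters next, and the saddle point stands at a barrier of 4.0 kcal/mol in electronic energy with zero-point energy above the separated molecules at ωB97M-V/def2-TZVP//B3LYP-D3(BJ)/def2-SVP in the gas phase. Enthalpy brings a barrier of 3.2 kcal/mol in enthalpy above the separated molecules at ωB97M-V/def2-TZVP//B3LYP-D3(BJ)/def2-SVP in the gas phase.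

The free energy of activation is the difference in Gibbs free energy between the transition state and the reactants in their standard state, the quantity that enters the rate of the step. Its harmonic form comes to a barrier of 17.1 kcal/mol in free energy (harmonic, 1 atm) above the separated molecules at ωB97M-V/def2-TZVP//B3LYP-D3(BJ)/def2-SVP in the gas phase. Changing the standard state gives a barrier of 15.2 kcal/mol in free energy (harmonic, 1 M) above the separated molecules at ωB97M-V/def2-TZVP//B3LYP-D3(BJ)/def2-SVP in the gas phase. The treatment of low modes is the remaining variation, and with the first standard state the value is a barrier of 17.3 kcal/mol in free energy (low modes after Grimme, 1 atm) above the separated molecules at ωB97M-V/def2-TZVP//B3LYP-D3(BJ)/def2-SVP in the gas phase. With the second standard state, the same treatment gives a barrier of 15.4 kcal/mol in free energy (low modes after Grimme, 1 M) above the separated molecules at ωB97M-V/def2-TZVP//B3LYP-D3(BJ)/def2-SVP in the gas phase.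

Each of these barriers starts from the separated molecules. The two partners also form a complex, and that minimum at the reactant end of the path is a starting point of its own. This second zero gives a barrier of 8.0 kcal/mol in electronic energy above the complex of the two partners at ωB97M-V/def2-TZVP//B3LYP-D3(BJ)/def2-SVP in the gas phase. Taken with the last kind of free energy, it yields a barrier of 10.2 kcal/mol in free energy (low modes after Grimme, 1 M) above the complex of the two partners at ωB97M-V/def2-TZVP//B3LYP-D3(BJ)/def2-SVP in the gas phase. How far apart do the two zeros lie? Counted from the complex of the two partners the barrier in electronic energy at B3LYP-D3(BJ)/def2-SVP in the gas phase is 8.6 kcal/mol higher than counted from the separated molecules. One caution: in a basis of this size each partner borrows the other's basis functions once the two are close, which lowers the complex and the transition state by a few kcal/mol against the separated molecules (basis-set superposition).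

The path ends with a -58.7 kcal/mol reaction energy in electronic energy between the minima at the two ends of the path at B3LYP-D3(BJ)/def2-SVP in the gas phase. The step comes out with a -66.7 kcal/mol reaction energy in electronic energy between the minima at the two ends of the path at ωB97M-V/def2-TZVP//B3LYP-D3(BJ)/def2-SVP in the gas phase.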